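`O=C[C:5]([CH:7]=[CH2:1])=[CH2:8].C1CC1[CH:9]=[S:6]`

Start with the ring of six reacting atoms at the saddle point, the ring in which the bonds change: C1, C7, C5, C8, S6 and C9. Which molecules bring these atoms? Here is the step as drawn: `O=C[C:5]([CH:7]=[CH2:1])=[CH2:8].C1CC1[CH:9]=[S:6]>>O=C[C:5]1=[CH:7][CH2:1][C@H:9](C2CC2)[S:6][CH2:8]1`. The step drawn here, read from left to right, is a hetero-Diels-Alder reaction of a diene with a thiocarbonyl compound. The diene is `[CH2:1]=[CH:7][C:5](=[CH2:8])C=O`. Its chain runs C1, C7, C5, C8, with double bonds at C1-C7 and C5-C8 and a methylene end at each of C1 and C8. C7 bears a hydrogen, and C5 bears a formyl group. The partner is `[S:6]=[CH:9]C1CC1`, with its double bond at C9-S6; C9 carries a hydrogen and a cyclopropyl group. With cyclopropyl as the reference group, the transition state is exo. Which bonds change? Two bonds form: C1-C9 joins one methylene end to the thiocarbonyl carbon, and C8-S6 joins the other methylene end to sulfur. C9-S6 drops to a single bond, C1-C7 drops to a single bond, and C5-C8 drops to a single bond. C7-C5 rises to a double bond. And what is new in the product, `O=C[C:5]1=[CH:7][CH2:1][C@H:9](C2CC2)[S:6][CH2:8]1`? It has a six-membered ring with one sulfur atom in it. C9 now bears C1, S6, a hydrogen and the cyclopropyl group, and it is drawn as a stereocentre with one configuration. Both barriers start from the separated molecules; B3LYP-D3(BJ)/def2-SVP is the level of geometries, harmonic frequencies and energies alike; the gases are ideal, 1 atm each, 298.15 K; in this class two molecules meet at the saddle point. Three terms lead from the electronic barrier to the free energy of activation: zero-point energy, thermal enthalpy, and minus the temperature times the entropy, each as a change. This step's barrier is 3.6 kcal/mol in electronic energy and 17.4 kcal/mol in free energy: a correction of +13.8 kcal/mol. At the saddle point the two partners travel and tumble as one body; the free motion that is lost shows in the entropy term, +13.3 kcal/mol by itself. Over 148 counted steps of the class: a median correction of +14.7 kcal/mol, +13.8 kcal/mol to +15.8 kcal/mol for four in five; this step's correction lies at the lower end of that range. With only the electronic barrier of a further step in hand: add 14.7 kcal/mol, keep 1.1 kcal/mol as margin; at least four of five counted steps lay inside. On this step the rule predicts 18.3 kcal/mol, the calculation finds 17.4 kcal/mol, 0.9 kcal/mol away, inside the margin.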